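Let us read the two molecules as they are drawn. The diene `Cl/[CH:8]=[CH:5]/[CH:7]=[CH2:9]` is a chain of four carbons, C8, C5, C7 and C9. What sits on its ends? C8 carries a chlorine atom, while C9 is a plain methylene end. The partner `C[C:1]1=[CH:4]CCC1=O` is a five-membered ring that holds a ketone. Its ring double bond is C1-C4. C1 bears a methyl group and is also the neighbour of the carbonyl carbon; C4 carries one hydrogen and is linked to a ring methylene.

Which bonds must change to reach `C[C@:1]12C(=O)CC[C@H:4]1[C@H:8](Cl)[CH:5]=[CH:7][CH2:9]2`? You can read it from the labels. C9-C1 forms and C8-C4 forms, so two new bonds join the molecules. C9-C7, C5-C8 and C1-C4 each drop to a single bond, and C7-C5 rises to a double bond. The chlorine ends up on C8 next to C4, and the methyl group stays on C1, which now has four carbon neighbours. At the saddle point the reacting atoms form a ring of six atoms, and the approach is exo.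

The saddle point and the minima on both sides were optimised at B3LYP-D3(BJ)/def2-SVP, and every other level is a single point on those structures. Before any energy, fix the convention: energies are given in electronic energy at B3LYP-D3(BJ)/def2-SVP in the gas phase, unless something else is named, and a barrier is counted from the separated molecules.

Now the open questions. What does a change of level do to this barrier, and by how much?

Take the levels one after another. For the first of them, in electronic energy in the gas phase, the change from B3LYP-D3(BJ)/def2-SVP to M06-2X/6-31G(d)//B3LYP-D3(BJ)/def2-SVP raises the barrier, counted from the separated molecules, by 2.5 kcal/mol. For the second, in electronic energy in the gas phase, the change from B3LYP-D3(BJ)/def2-SVP to PBE0-D3(BJ)/def2-SVP//B3LYP-D3(BJ)/def2-SVP lowers the barrier, counted from the separated molecules, by 1.5 kcal/mol. For the third, in electronic energy in the gas phase, the change from B3LYP-D3(BJ)/def2-SVP to ωB97X-D/def2-TZVP//B3LYP-D3(BJ)/def2-SVP raises the barrier, counted from the separated molecules, by 8.4 kcal/mol.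

How high, then, is the barrier itself at each level? In the same order of levels, keeping the structures of the saddle point and of the minima on both sides as B3LYP-D3(BJ)/def2-SVP gave them, the barrier in electronic energy above the separated molecules in the gas phase is 15.6 kcal/mol at B3LYP-D3(BJ)/def2-SVP, 18.1 kcal/mol at M06-2X/6-31G(d), 14.0 kcal/mol at PBE0-D3(BJ)/def2-SVP and 24.0 kcal/mol at ωB97X-D/def2-TZVP.

And what of the energy of the whole reaction, product against the two separate reactants? The geometry's own level yields a -38.8 kcal/mol reaction energy in electronic energy between the separate, relaxed molecules of the two sides at B3LYP-D3(BJ)/def2-SVP in the gas phase. The next calculation has a -44.0 kcal/mol reaction energy in electronic energy between the separate, relaxed molecules of the two sides at M06-2X/6-31G(d)//B3LYP-D3(BJ)/def2-SVP in the gas phase. Then you meet a -47.7 kcal/mol reaction energy in electronic energy between the separate, relaxed molecules of the two sides at PBE0-D3(BJ)/def2-SVP//B3LYP-D3(BJ)/def2-SVP in the gas phase. The list closes with a -38.3 kcal/mol reaction energy in electronic energy between the separate, relaxed molecules of the two sides at ωB97X-D/def2-TZVP//B3LYP-D3(BJ)/def2-SVP in the gas phase.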